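Which groups sit on and next to the reacting atoms in `Br[C:4]([CH:2]=[CH2:1])=[CH2:5].C[C:7](C1CC1)=[S:3]>>C[C@:7]1(C2CC2)[CH2:5][C:4](Br)=[CH:2][CH2:1][S:3]1`? The step drawn here, read from left to right, is a hetero-Diels-Alder reaction of a diene with a thiocarbonyl compound.

The diene `[CH2:1]=[CH:2][C:4](=[CH2:5])Br` ends in two methylene groups, C1 and C5, and these are two of the reacting atoms. C5 is doubly bonded to C4, which carries the bromine. C1 is doubly bonded to C2, which carries one hydrogen. The thiocarbonyl compound `C[C:7](=[S:3])C1CC1` has its carbon, C7, doubly bonded to the sulfur, S3. C7 bears a methyl group and a cyclopropyl group, and S3 bears no group at all.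

Which bonds change? C5-C7 forms, joining one methylene end of the diene to the thiocarbonyl carbon. C1-S3 forms, joining the other methylene end to the sulfur. C7-S3 drops to a single bond. C5-C4 and C2-C1 each drop to a single bond, and C4-C2 rises to a double bond.

What is new in the product? `C[C@:7]1(C2CC2)[CH2:5][C:4](Br)=[CH:2][CH2:1][S:3]1` holds a six-membered ring of one sulfur and five carbons. C7 is now a stereocentre, drawn with one configuration, bearing the methyl group, the cyclopropyl group, S3 and C5. S3 now links C7 to C1.

Electronic energies in the gas phase, barriers from the separated molecules; both levels on geometries from B3LYP-D3(BJ)/def2-SVP. +6.8 kcal/mol: by so much this step's barrier moves from B3LYP-D3(BJ)/def2-SVP, 8.1 kcal/mol, to ωB97M-V/def2-TZVP, 14.9 kcal/mol. That move has a median of +6.1 kcal/mol in its class (148 steps computed alike) and runs from +3.9 kcal/mol to +7.2 kcal/mol in eight of ten: this step lies inside that span. For a next step computed alike, put the ωB97M-V/def2-TZVP barrier at the B3LYP-D3(BJ)/def2-SVP barrier plus the class's median, allowance 2.2 kcal/mol: for eight of ten or more of the counted steps the allowance was enough. By themselves this step's two barriers differ by 6.8 kcal/mol; counting the median in, the sum is 14.2 kcal/mol, the distance 0.7 kcal/mol: within the allowance. This step is not among the 148 steps counted.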